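`C[C:6]1=[C:5](c2cccc(F)c2)[CH2:4][O:7][S@@:2](=O)[CH2:9]1`

I begin with the ring of atoms in which the bonds change: C4, O7, S2, C9, C6, C5, and back to C4. Six atoms, one ring. I write the step down so I can read it: `C[C:6]1=[C:5](c2cccc(F)c2)[CH2:4][O:7][S@@:2](=O)[CH2:9]1>>C[C:6]([C:5](c1cccc(F)c1)=[CH2:4])=[CH2:9].O=[S:2]=[O:7]`.

C6 and C5 carry the double bond of the ring. C6 bears a methyl group, and C5 bears the fluorophenyl group. S2 carries a second oxygen outside the ring. On the right I see two separate molecules, so C9-S2 breaks and C4-O7 breaks. Now I walk around the ring. C9-C6 rises to a double bond. C5-C4 rises to a double bond. C6-C5 drops to a single bond. O7-S2 rises to a double bond. That leaves an open chain with two carbon-carbon double bonds, plus sulfur dioxide.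

As drawn, from left to right, this step is a retro-hetero-Diels-Alder loss of sulfur dioxide from a sultine to a diene.

At the transition state the reacting atoms form a ring of six atoms, exo. How high is the climb to that saddle point? And is that height one number, or several?

I fix the convention now: barriers are counted from the reactant at its lowest located minimum; unless something else is named they are given in electronic energy, in the gas phase, at ωB97M-V/def2-TZVP//B3LYP-D3(BJ)/def2-SVP. The calculation places the saddle point at a 26.6 kcal/mol barrier in electronic energy above the reactant at its lowest located minimum at ωB97M-V/def2-TZVP//B3LYP-D3(BJ)/def2-SVP in the gas phase.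

What happens to that number on the same geometries at other levels? I keep the structures and change only the method for the energy. Side by side, the barrier in electronic energy above the reactant at its lowest located minimum in the gas phase, always with the saddle point and the minima on both sides as optimised at B3LYP-D3(BJ)/def2-SVP, comes to 21.0 kcal/mol at B3LYP-D3(BJ)/def2-SVP, 26.9 kcal/mol at M06-2X/def2-TZVP, 27.0 kcal/mol at ωB97X-D/6-311+G(d,p) and 26.6 kcal/mol at ωB97M-V/def2-TZVP.

Next I hold each of two levels against the level of the geometry. I note one shift: going from B3LYP-D3(BJ)/def2-SVP to M06-2X/def2-TZVP//B3LYP-D3(BJ)/def2-SVP, in electronic energy in the gas phase, raises the barrier, counted from the reactant at its lowest located minimum, by 5.9 kcal/mol. I note the other: going from B3LYP-D3(BJ)/def2-SVP to ωB97X-D/6-311+G(d,p)//B3LYP-D3(BJ)/def2-SVP, in electronic energy in the gas phase, raises the barrier, counted from the reactant at its lowest located minimum, by 6.0 kcal/mol.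

Where does the step lead? I close on the two ends of the path.

The path shows a reaction energy of 4.0 kcal/mol in electronic energy between the minima at the two ends of the path at ωB97M-V/def2-TZVP//B3LYP-D3(BJ)/def2-SVP in the gas phase.

It also shows a reaction energy of 6.8 kcal/mol in electronic energy between the minima at the two ends of the path at B3LYP-D3(BJ)/def2-SVP in the gas phase.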